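What sits on or next to the reacting atoms as drawn? The ethoxy member is `CC[C:3]#[N+:7][N-:8]C.CCO[C:1]#[CH:2]>>CCO[c:1]1[n:8](C)[n:7][c:3](CC)[cH:2]1`, and the hydroxymethyl member is `CC[C:3]#[N+:7][N-:8]C.OC[C:1]#[CH:2]>>CC[c:3]1[n:7][n:8](C)[c:1](CO)[cH:2]1`. Both start from `CC[C:3]#[N+:7][N-:8]C`, with an ethyl group on C3 and a methyl group on N8. In the ethoxy member an oxygen is bonded directly to C1. In the hydroxymethyl member a methylene carbon stands between C1 and the oxygen. C2 carries a hydrogen in both. The change sits on C1, an atom that gains a bond: C3-C2 and N8-C1 form and close a five-membered ring.

What should such a change do? The forecaster reasoned that the oxygen lone pair would conjugate with the triple bond. It expected this conjugation to stabilize the ethoxy transition state. The hydroxymethyl group was expected to stay insulated by its saturated carbon. The forecaster thought that alkyne would behave as an unactivated terminal alkyne. It concluded that the ethoxy member would have the lower barrier.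

What follows is electronic energy at ωB97M-V/def2-TZVP on geometries from B3LYP-D3(BJ)/def2-SVP in the gas phase, with each barrier counted from the separated molecules, wherever nothing else is named. The blind forecast that the ethoxy member would have the lower barrier does not hold: the barrier in electronic energy above the separated molecules at ωB97M-V/def2-TZVP//B3LYP-D3(BJ)/def2-SVP in the gas phase for the ethoxy member, 7.1 kcal/mol, is higher than that for the hydroxymethyl member, 2.5 kcal/mol. On the size of the gap, the blind forecast of 2.5 kcal/mol for the gap by which the ethoxy member would lie below the other, both barriers taken in electronic energy above the separated molecules at ωB97M-V/def2-TZVP//B3LYP-D3(BJ)/def2-SVP in the gas phase, came out 7.1 kcal/mol too large. In the calculation, the barrier in electronic energy above the separated molecules at ωB97M-V/def2-TZVP//B3LYP-D3(BJ)/def2-SVP in the gas phase of the ethoxy member lies 4.6 kcal/mol above that of the hydroxymethyl member.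

What has to be known next is the shape of each saddle point. By bond order is meant the Wiberg bond order in the IAO basis, by charge the IAO charge, at B3LYP-D3(BJ)/def2-SVP. The varied group stands on C1. The bond to ask about next is N8-C1. N8-C1 at the transition state of the ethoxy member, 2.33 Å, is shorter than that bond at the transition state of the hydroxymethyl member, 2.62 Å. And the other new bond, at the carbon bearing the hydrogen? C3-C2 at the transition state of the ethoxy member, 2.49 Å, is longer than that bond at the transition state of the hydroxymethyl member, 2.23 Å. How do the two bonds compare within a member, and where on the path does the saddle point lie? N8-C1 and C3-C2 are about equally far along at the transition state of the ethoxy member, and the transition state is early in both members.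

Do the reacting atoms carry different charges as well? Take the alkyne carbons. The charge on C2 at the transition state of the ethoxy member, -0.37 e, is more negative than that at the transition state of the hydroxymethyl member, -0.25 e. The charge on C1 at the transition state of the hydroxymethyl member, -0.03 e, is more negative than that at the transition state of the ethoxy member, 0.14 e. At the remaining two atoms, the charge on C3 at the transition state of the ethoxy member, 0.02 e, is more negative than that at the transition state of the hydroxymethyl member, 0.06 e, and the charge on N8 at the transition state of the ethoxy member, -0.22 e, is more positive than that at the transition state of the hydroxymethyl member, -0.25 e.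

Where does the step end? The reaction energy in electronic energy between the separate, relaxed molecules of the two sides at ωB97M-V/def2-TZVP//B3LYP-D3(BJ)/def2-SVP in the gas phase for the hydroxymethyl member, -115.4 kcal/mol, is higher than that for the ethoxy member, -120.6 kcal/mol.

How far does the gap hang on the method? The barrier in electronic energy above the separated molecules at B3LYP-D3(BJ)/def2-SVP in the gas phase for the ethoxy member, 4.4 kcal/mol, is higher than that for the hydroxymethyl member, -3.3 kcal/mol.

Does the C3-C2 distance at the transition state go along with the barrier here?

In this pair the lower barrier in electronic energy above the separated molecules at ωB97M-V/def2-TZVP//B3LYP-D3(BJ)/def2-SVP in the gas phase goes with the shorter C3-C2 distance at the transition state.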